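The groups on the reacting atoms come straight off the drawing, `Clc1ccccc1[N+:2]([CH-:3][CH:7]=[CH2:1])=[CH2:8]>>Clc1ccccc1[N:2]1[CH:3]=[CH:7][CH2:1][CH2:8]1`: N2 carries a chlorophenyl ring, with the chlorine ortho to the ring carbon bound to N2, and N2 also holds the formal positive charge. C8 is a bare methylene end, double-bonded to N2. C3, the other carbon on N2, bears one hydrogen and the formal negative charge, and a single bond joins it to C7. C7 bears one hydrogen and is double-bonded to C1, a second bare methylene end. The open chain therefore runs C8, N2, C3, C7, C1, and its carbons carry hydrogen and nothing else; the aryl ring on N2 is its one substituent.

As drawn, from left to right, this step is a 1,5-electrocyclisation of a C-vinyl azomethine ylide.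

One bond forms here: C8-C1, joining the two methylene ends of the chain. No bond breaks. The other three changes are changes of order, and all three show in the drawn structures. N2-C8 drops to a single bond. C7-C1 drops to a single bond. C3-C7 rises to a double bond. Three electron pairs take part as drawn: the lone pair on C3 and the second pairs of the two double bonds.

New in the product `Clc1ccccc1[N:2]1[CH:3]=[CH:7][CH2:1][CH2:8]1` is a five-membered ring of one nitrogen and four carbons, closed by C8-C1. N2 is a neutral ring nitrogen that keeps its aryl group, C3 and C7 each bear one hydrogen on the ring's double bond, and C1 and C8 are ring methylenes.

Electronic energies in the gas phase, barriers from the reactant at its lowest located minimum; both levels on geometries from B3LYP-D3(BJ)/def2-SVP.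

Between B3LYP/def2-SVP and B3LYP-D3(BJ)/def2-SVP this step's barrier moves by -0.6 kcal/mol: from 10.0 kcal/mol to 9.4 kcal/mol.

In its class, 49 steps computed alike, the same change comes to -0.5 kcal/mol in the median and to between -1.0 kcal/mol and +0.1 kcal/mol in eight of ten: this step lies inside that span.

A small median move, -0.5 kcal/mol: what counts on a next step of this class computed alike is the allowance, 0.6 kcal/mol around the barrier at B3LYP/def2-SVP with the median added: it held in eight of ten or more of these steps.

On this step itself 10.0 kcal/mol with the median added gives 9.5 kcal/mol, 0.1 kcal/mol from the 9.4 kcal/mol at B3LYP-D3(BJ)/def2-SVP: within that allowance; without the median added the miss is 0.6 kcal/mol; this step is itself among the 49 steps counted.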